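The groups on the reacting atoms can be read from the drawing: `CCC/[C:9](C)=[S+:1]/[O-:4].COC(=O)C[C:2]#[CH:6]>>CCC[C@:9]1(C)[S:1][O:4][CH:6]=[C:2]1CC(=O)OC`.

As drawn, from left to right, this step is a 1,3-dipolar cycloaddition of a sulfine (a thiocarbonyl oxide) to an alkyne.

This sulfine has two forms, and this step starts from the one with the larger group on carbon across from the oxygen; its barrier and reaction energy count from that form alone.

What does each molecule bring? In the sulfine, C9 carries a propyl group and a methyl group and is double-bonded to S1. S1 bears a formal positive charge and a single bond to O4, which bears a formal negative charge. In the alkyne, C2 and C6 share the triple bond. C6 is the terminal carbon, with one hydrogen, and C2 carries a methylene group that leads on to a methyl ester.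

Which new bonds appear? C9-C2 forms between the sulfine carbon and the substituted alkyne carbon. O4-C6 forms between the sulfine oxygen and the terminal alkyne carbon.

What becomes of the multiple bonds? C9-S1 drops to a single bond. C2-C6, triple in the alkyne, is a double bond in the product.

What is the product? It is a neutral five-membered ring of C9, S1, O4, C6 and C2, in which C9 is a stereocentre.

The level is B3LYP-D3(BJ)/def2-SVP throughout, and the kind of energy is electronic; a barrier is counted from the separated molecules; every structure stays as optimised in the gas phase; a solvent model changes the energy alone.

In the gas phase this step's barrier is 14.6 kcal/mol; in a conductor-like polarizable continuum model of toluene it is 17.5 kcal/mol, a shift of +2.9 kcal/mol with the change of medium.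

Taking the 695 counted steps of the class together, a median shift of +1.7 kcal/mol is found, and a span of +0.9 kcal/mol to +2.3 kcal/mol for eight of ten; this step, itself counted, lies above that span.

Where a further step of this class comes in, the class's rule gives that step's barrier in the conductor-like model of toluene as the one in the gas phase plus 1.7 kcal/mol, the margin being 0.8 kcal/mol (so far does the span reach from its median); the margin speaks of the shift alone and leaves open whether the continuum model is right.

Carried out on this step, the rule gives 14.6 kcal/mol plus 1.7 kcal/mol, that is 16.3 kcal/mol, while the conductor-like model of toluene gives 17.5 kcal/mol; the gap, 1.2 kcal/mol, lies outside the margin; with nothing added the gap would be 2.9 kcal/mol. Oxidised sulfur needs a larger basis than def2-SVP. On the same geometries the more reliable ωB97M-V/def2-TZVP gives this step a gas-phase barrier of 25.5 kcal/mol.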